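I start with the step as drawn. `Cc1sc(OCCCN2CCCCC2)nc1[C:4](C)=[O:5].[IrH+:3]<-1<-2<-3<-4<-5([O:6]CC[NH:7]5C)<-[cH]5[cH]4[cH-]1[cH]2[cH]53>>Cc1sc(OCCCN2CCCCC2)nc1[C@@H:4](C)[OH:5].[Ir+:3]1<-2<-3<-4<-5(<-[cH]6[cH-]2[cH]3[cH]5[cH]64)[N:7](CC[O:6]1)C`. I walk in from the far end, at the piperidine ring. A chain of three carbons runs from its nitrogen to an oxygen on a thiazole ring. That ring also bears a methyl group and an acetyl group, with C4 and O5 as its carbonyl atoms. The second molecule holds the metal. I enter it at the methyl group on N7, which also carries H7. Two carbons lead from N7 to O6, and both N7 and O6 reach Ir3, completing a chelate ring. H3 sits on Ir3 as well. At the start Ir3 carries cyclopentadienyl and an amino alkoxide. The charges drawn on the metal and on its ring cancel, and the complex is neutral. The step is a transfer of two hydrogens, one from iridium and one from nitrogen, to a carbonyl group. In the drawing C4-H3 and O5-H7 form while Ir3-H3 and N7-H7 break. Behind both energies and geometries stands OrbMol v2 (a neural network potential). At the start and at the end the two molecules lie together as a single complex.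

The forecaster was given the drawing, the kind of step, the method and a note on the starting form, and no number. The forecaster took the step as a concerted outer-sphere transfer, with the ketone staying off the metal while O5 took H7 from N7 and C4 took H3 from Ir3 through a ring of atoms. The bare cyclopentadienyl ring seemed to make the hydride only moderately strong, but the anionic O6 looked like a strong donor that pushed density onto the metal and helped expel the hydride, and O6 and the new amido N7 together were thought to stabilise the unsaturated product. The electron-poor thiazole ring was taken to make C4 more electrophilic, its alkoxy group softening this a little, and the piperidine chain was set aside as a remote spectator. The forecaster judged the barrier low, as a pre-organised hydrogen bond from H7 to O5 polarised the carbonyl. The bonds made and lost seemed to roughly balance, the lost saturation at the metal cost something, and a hydrogen bond from the new alcohol offset it, which left the step nearly thermoneutral and a little uphill. At the saddle point the hydride was pictured about midway across, with C4-H3 still long and Ir3-H3 stretched only modestly.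

Now the result, energies first. OrbMol v2 aims to copy ωB97M-V/def2-TZVPD; a small network trained at that level on like steps corrected its electronic energies. Electronic energies hold no zero-point energy, and a hydrogen moves in this step. Values are gas-phase electronic energy, measured from the starting form. The step costs a climb of 26.4 kcal/mol to the saddle point. One arrangement and conformer of the partners was followed, and a lower one may exist. For the barrier the forecast stood at 9.0 kcal/mol, 17.4 kcal/mol too low. Counted from the start, the final form is 4.3 kcal/mol higher. That leaves a barrier of 22.1 kcal/mol for the way back. For end minus start the guess was 1.5 kcal/mol, 2.8 kcal/mol too low.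

I take the geometry next. At the saddle point the hydride lies nearer to carbon than to the metal but still bridges both, and the proton is on the move. Ir3-H3 is 1.59 Å in the first minimum and 1.84 Å in the transition structure. The forecast of 1.72 Å for Ir3-H3 at the transition state lay 0.12 Å too short. C4-H3 passes from 1.23 Å at the transition state to 1.10 Å in the second minimum. For C4-H3 at the transition state the forecast came to 1.55 Å, 0.32 Å too long. At the transition state the angle Ir3-H3-C4 comes to 150°. N7-H7 passes from 1.02 Å in the first minimum to 1.25 Å in the transition state. The saddle-point length of O5-H7 is left out, as the method fixes it less well. O5-H7 is 0.97 Å in the second minimum. I check the carbonyl and the chelate last. O5-C4 passes from 1.22 Å through 1.33 Å in the transition state to 1.43 Å. At the saddle point Ir3-N7 comes to 2.08 Å; it is 2.13 Å in the first minimum and 1.92 Å in the second minimum. Ir3-O6 goes from 2.06 Å through 2.00 Å in the transition state to 1.98 Å. Just this step of the cycle was computed.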